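Which bonds have to be made and which broken in `C1CC[CH:7]=[C:1]([CH:5]=[CH2:6])C1.c1ccc([CH:3]=[S:4])cc1>>c1ccc([C@@H:3]2[C@H:7]3CCCC[C:1]3=[CH:5][CH2:6][S:4]2)cc1`? You make C7-C3 and C6-S4, and no bond breaks outright as drawn. The step drawn here, read from left to right, is a hetero-Diels-Alder reaction of a diene with a thiocarbonyl compound. What are the two molecules? On the left you have `[CH2:6]=[CH:5][C:1]1=[CH:7]CCCC1`, a cyclohexene ring with a vinyl group on C1. Its diene runs through C7, C1, C5 and C6: C7 is a ring carbon carrying one hydrogen, C1 is the ring carbon that bears the vinyl group, C5 carries one hydrogen, and C6 is a methylene end. The partner is `[S:4]=[CH:3]c1ccccc1`, thiobenzaldehyde, in which the thiocarbonyl carbon C3 carries one hydrogen and a phenyl group and is double-bonded to the sulfur S4. What happens to the bonds already there? C3-S4 drops to a single bond, C7-C1 drops to a single bond, and C5-C6 drops to a single bond, while C1-C5 rises to a double bond. And what do you get? The product has a new six-membered ring that holds the sulfur and is fused to the carbocycle at C7-C1. In that ring C3 bears the phenyl group and one hydrogen, and both C3 and C7 are stereocentres as drawn. On geometries from B3LYP-D3(BJ)/def2-SVP throughout: electronic energies in the gas phase, with barriers from the separated molecules. The path computed for this step runs through the exo saddle point, though the endo one is lower in energy. From M06-2X/def2-TZVP to ωB97M-V/def2-TZVP this step's barrier goes from 8.1 kcal/mol to 8.5 kcal/mol: by +0.4 kcal/mol. The moves of 148 steps computed alike in its class have the median +0.6 kcal/mol; the middle eight tenths reach from -0.5 kcal/mol to +1.2 kcal/mol: this step lies inside that span. The allowance is larger than the size of the class's median move, +0.6 kcal/mol, and carries more weight; take the barrier at M06-2X/def2-TZVP of a next step computed alike and add the median of its class; the barrier at ωB97M-V/def2-TZVP should lie within 1.1 kcal/mol of that: eight of ten or more of the counted steps lay inside. Left as they are, this step's two barriers are 0.4 kcal/mol apart; counting the median in, the sum is 8.7 kcal/mol, the distance 0.2 kcal/mol: within the allowance. This step is itself among the 148 steps counted.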